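Let us begin with what the forecaster could see: the drawn structures, the bonds that change, the level, the medium and what was asked. It could see no number of the calculation, and we keep that in mind as we go. Here is the step on our board: `C=C/[CH:3]=[N+:4](/C)[CH2-:9].C[C:8]#[C:6]C=O>>C=C[C@H:3]1[N:4](C)[CH2:9][C:6](C=O)=[C:8]1C`. As drawn, from left to right, this step is a 1,3-dipolar cycloaddition of an azomethine ylide to an alkyne. Partner A is `C=C/[CH:3]=[N+:4](\[CH2-:9])C`, which bears C3, N4 and C9, and partner B is `C[C:8]#[C:6]C=O`, which bears C6 and C8.

Let us read the drawing slowly. In partner A, C3 carries the vinyl group and is double-bonded to N4. N4 bears a methyl group and a formal positive charge, and C9 is the methylene end with the formal negative charge. In partner B, a triple bond joins C8, which carries a methyl group, to C6, which carries the aldehyde group. Two bonds form, C3-C8 and C9-C6. The product is a ring of five atoms, with C3, N4, C9, C6 and C8 in it.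

Now we follow the forecaster's path through this drawing. The forecaster judged C9 to be the more nucleophilic end of the ylide. It reasoned that C8 was the more electrophilic carbon of the triple bond. The forecaster concluded that the drawn pairing put the stronger ylide end on the weaker alkyne carbon. It expected only moderate orbital matching from that pairing. The barrier should then be somewhat above that of the ideal pairing. It should also carry the cost of bringing two molecules together. For the geometry, the forecaster pictured C9-C6 as the more advanced contact between a small carbon and the aldehyde-bearing carbon. It expected C3-C8 to stay longer between two substituted carbons. The forecaster reasoned that the ylide was high in energy and the reaction strongly exergonic. It concluded that both distances should stay long and that the saddle point should sit early.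

Now we turn to the calculation, and we fix our convention on the board: energies are given in free energy (low modes after Grimme, 1 M) at ωB97M-V/def2-TZVP//B3LYP-D3(BJ)/def2-SVP in the gas phase and a barrier is counted from the separated molecules, unless something else is named. For the full step we write down a reaction energy that comes to -68.9 kcal/mol between the separate, relaxed molecules of the two sides, in free energy (low modes after Grimme, 1 M) at ωB97M-V/def2-TZVP//B3LYP-D3(BJ)/def2-SVP in the gas phase. How high is the pass on the way there? The calculation has a barrier that comes to 8.9 kcal/mol above the separated molecules, in free energy (low modes after Grimme, 1 M) at ωB97M-V/def2-TZVP//B3LYP-D3(BJ)/def2-SVP in the gas phase. The blind forecast of 19.0 kcal/mol for the barrier in free energy (low modes after Grimme, 1 M) above the separated molecules at ωB97M-V/def2-TZVP//B3LYP-D3(BJ)/def2-SVP in the gas phase proved 10.1 kcal/mol too high.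

Let us look at what the partners pay at the saddle point. The electronic distortion energy of partner A at B3LYP-D3(BJ)/def2-SVP in the gas phase, 8.7 kcal/mol, and that of partner B, 8.8 kcal/mol, are about the same. Against that cost we set an electronic interaction energy of -24.9 kcal/mol between the two distorted partners at the transition state at B3LYP-D3(BJ)/def2-SVP in the gas phase. Next we draw the frontier orbitals. The gap from the HOMO of partner A to the LUMO of partner B at B3LYP-D3(BJ)/def2-SVP, 2.4 eV, is smaller than the gap from the HOMO of partner B to the LUMO of partner A at B3LYP-D3(BJ)/def2-SVP, 6.5 eV. We need one more convention here: bond orders are Wiberg bond orders in the IAO basis and charges are IAO charges, at B3LYP-D3(BJ)/def2-SVP. Partner A has given up 0.27 e of charge at the transition state, and partner B has taken up 0.27 e of charge at the transition state.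

What about the geometry of the saddle point? The optimised structure has C3-C8 at 2.26 Å at the transition state. The forecast of 2.45 Å for C3-C8 proved 0.19 Å too long. We move to the other new bond, which stands at C9-C6 at 2.52 Å. The forecast of 2.20 Å for C9-C6 proved 0.32 Å too short. For scale, we mark the ring as it finally stands, with C3-C8 at 1.52 Å at the product end of the path and C9-C6 at 1.51 Å.

How far along the path is the saddle point? The new bonds carry a C3-C8 bond order of 0.30 at the transition state and a C9-C6 bond order of 0.18. Among the bonds already present in the partners, the structure has a C3-N4 bond order of 1.22 and a C8-C6 bond order of 2.41. C3-C8 has made 28% of its change in bond order, and C9-C6 has made 16% of its change in bond order. The two forming bonds have made 22% of their change in bond order on average. Beside these we note a synchronicity of 0.73 at the transition state. Along the path the bonds change in one stage. The blind forecast that the transition state would be early holds: the saddle point is early.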